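Bonds first, on this step: `[Rh+2:6]<-1<-2<-3<-4([O:3]C(C(C)(C)C)=[O:2])(<-[c]5(C)[c-]4([c]3([c]1([c]52C)C)C)C)<-[n:1]1c(cccc1-c1ccco1)-c1occ[cH:5]1>>[Rh+2:6]<-1<-2<-3<-4<-5(<-[O:3]=C([OH:2])C(C)(C)C)([c:5]6c(-c7cccc(-c8ccco8)[n:1]75)occ6)<-[c]5([c-]1(C)[c]4(C)[c]3(C)[c]25C)C` As drawn, Rh6-C5 and H5-O2 form, and C5-H5 breaks. The step is a metalation of an aromatic carbon by rhodium, with the proton passed to a bound carboxylate. Now read off the metal. In the starting complex Rh6 holds pentamethylcyclopentadienyl and pivalate. N1 of the pyridine ring also sits on Rh6, a furan ring hangs on each side of that pyridine, and C5 belongs to one of them. Though it is not drawn, at the start C5 is in contact with Rh6. The whole is a cation with one charge, treated without a counterion. The energies and structures were taken from the neural network potential OrbMol v2.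

The forecast came first, made from the drawing, the kind of step and a note on the starting form, with no number in view. The forecaster saw a crowded cationic half-sandwich with O2 free and strongly basic, and reasoned that C5 already touching the metal had done much of the reorganisation, which argued for a moderate barrier. A concerted hydrogen transfer was pictured, the electrophilic metal drawing on the electron-rich furan while O2 pulled off H5. The tert-butyl group was counted as making a good base but adding crowding against the methylated ring, and the second furyl group beside N1 as hindering the forming chelate. No chelate had to open, which kept the estimate of the climb down. For the end, a strong rhodium-carbon bond and a neutral acid held through O3 were weighed against the lost carbon-hydrogen bond and the new ring strain, and the forecaster settled on a mildly downhill step. At the saddle point the forecaster pictured Rh6-C5 almost formed and C5-H5 clearly stretched, with H5 roughly midway to O2.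

Now the calculation. OrbMol v2 imitates ωB97M-V/def2-TZVPD; a small network taught at that level on similar steps corrected its electronic energies. The barrier starts from the form with one free carboxylate arm, not from the chelate. Barriers count from the starting form, as gas-phase electronic energy. The path takes a climb of 10.1 kcal/mol to the saddle point. The path was traced from one starting conformer. For the barrier the forecast stood at 14.0 kcal/mol, 3.9 kcal/mol too high. The second minimum sits 7.1 kcal/mol below the first, which leaves 17.2 kcal/mol for the reverse step. The guess for the end minus the start, -3.0 kcal/mol, turned out 4.1 kcal/mol too high. Zero-point energy is left out of the electronic energies, while a hydrogen moves in this step.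

Geometry next, starting with the forming bond. Rh6-C5 measures 2.22 Å at the transition state, against 2.58 Å at the start and 2.03 Å at the end. The forecast of 2.25 Å for Rh6-C5 in the transition state proved 0.03 Å too long. C5-H5 is 1.08 Å at the start and 1.30 Å in the transition state. The guess for C5-H5 at the saddle point, 1.38 Å, came out 0.08 Å too long. H5-O2 is 1.32 Å at the saddle point and 0.98 Å at the end. The other metal contacts are worth a look too. Rh6-O3 passes from 2.06 Å at the start to 2.10 Å at the saddle and to 2.16 Å at the end. Rh6-N1 runs from 2.15 Å through 2.23 Å at the transition state to 2.23 Å. The angle O3-Rh6-C5 measures 95° in the transition structure, and the angle N1-Rh6-C5 passes from 78° at the transition state to 79° at the end.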